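You asked how the oxygen ring in this molecule moves, so here is the drawing: `O=C1NC[C@H](c2ccccc2)C12CC[N:7]([C@@:5]1([c:6]3ccccc3)[CH2:2][CH2:8][CH2:1][O:4][CH2:3]1)CC2`. Start at the lactam end. A carbonyl carbon bonds to a nitrogen bearing hydrogen, then comes a methylene, then a carbon carrying a phenyl group. That carbon leads to the spiro carbon, the atom shared by the lactam and a piperidine ring. Walk round the piperidine through its methylene groups and you reach N7. N7 bonds to C5, a carbon with no hydrogen, and C5 also carries a second phenyl group through C6. C5 is a member of the ring C5-C3-O4-C1-C8-C2, and that ring is the moving part. What happens here is a tetrahydropyran ring leaving its chair. O4 sits between the methylene carbons C3 and C1, while C8 links C1 to C2, and C2 returns to C5. No bond forms or breaks, and start and end are drawn alike. The source of geometries and energies is the neural network potential OrbMol v2. The drawing gives the connections and the configuration at C5, yet it leaves the fold of this ring open.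

Which way do the groups on C5 point at the start? The chair is the one in which N7 on C5 is axial and C6 on C5 is equatorial. Is this the better of the chairs? The path starts from this chair, which need not be the lower one. What shapes bound the step? The two minima are a chair and a twist-boat. How much does the ring pucker along the way? At the saddle point the ring's puckering amplitude comes to 0.59 Å; it is 0.58 Å in the chair and 0.79 Å in the twist-boat. And what does the motion cost? All is gas phase and electronic energy, with the first minimum as the zero, where nothing else is named. Leaving the chair takes a climb of 8.9 kcal/mol in electronic energy to the saddle point, and the same step carries a free energy barrier of 8.8 kcal/mol at 298 K (low modes after Grimme). Only one starting conformer was followed. Now look at the far end of the step. The step ends 5.3 kcal/mol above its start in electronic energy. In free energy at 298 K the end lies at 5.5 kcal/mol against the start. The potential's training target was ωB97M-V/def2-TZVPD, which it reproduces approximately. From the twist-boat, the ring faces a barrier of 3.6 kcal/mol in electronic energy for the way back. This is the first leg of a ring inversion; the way on to the other chair was not computed.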